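`N#CC[C:7](CC#N)=[S+:4][O-:1].FC(F)(F)[C:2]#[C:8]C(F)(F)F>>N#CC[C:7]1(CC#N)[S:4][O:1][C:8](C(F)(F)F)=[C:2]1C(F)(F)F`

`C[C:7](C)=[S+:4][O-:1].FC(F)(F)[C:2]#[C:8]C(F)(F)F>>C[C:7]1(C)[S:4][O:1][C:8](C(F)(F)F)=[C:2]1C(F)(F)F`

As drawn, from left to right, either reaction is a 1,3-dipolar cycloaddition of a sulfine (a thiocarbonyl oxide) to an alkyne.

The one change between the two structures lies on C7 of the sulfine: the cyanomethyl member carries two cyanomethyl groups there, each a methylene unit bearing a cyano group, and the methyl member carries two methyl groups. Each of these groups sits directly on C7, an atom that gains a bond in the reaction. Everything else is common to the two reactions. In each sulfine, C7 is double-bonded to S4, S4 has a formal positive charge, and O1, bound to S4, has a formal negative charge. The partner is an alkyne whose carbons C2 and C8 are joined by a triple bond, with one trifluoromethyl group on each. Two new bonds form: C7-C2 closes one end of the ring and O1-C8 closes the other. No two atoms joined in the reactants are separated in the products. The C7-S4 double bond drops to a single bond, and the C2-C8 triple bond becomes a double bond. Each product is an uncharged five-membered ring of C7, S4, O1, C8 and C2, with sulfur and oxygen adjacent. In it, C7 is a saturated ring carbon bearing the two groups of its member, and the ring's C2-C8 double bond carries the two trifluoromethyl groups.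

Either member's barrier starts from the separated molecules; one set of geometries, from B3LYP-D3(BJ)/def2-SVP, serves both levels; a gap is called only where it is larger than 1.0 kcal/mol; electronic energy and the gas phase apply to every barrier here. The cyanomethyl member's barrier stands at 18.2 kcal/mol and the methyl member's at 15.4 kcal/mol at M06-2X/def2-TZVP; the gap is 2.8 kcal/mol, and the lower barrier is the methyl member's. The barriers at ωB97M-V/def2-TZVP are 17.3 kcal/mol for the cyanomethyl member and 14.7 kcal/mol for the methyl member; the gap is 2.6 kcal/mol, and the lower barrier is the methyl member's. Set against M06-2X/def2-TZVP, ωB97M-V/def2-TZVP moves the cyanomethyl member's barrier by -0.9 kcal/mol and the methyl member's by -0.7 kcal/mol; the methyl member's barrier less the cyanomethyl member's makes a gap of -2.8 kcal/mol before the change and of -2.6 kcal/mol after, a move of 0.2 kcal/mol. Taking the counted pairs of the class together, 585 pairs of 474 reactions, a single barrier moves by a median of 0.6 kcal/mol, the gap of a pair by a median of 0.2 kcal/mol, signs left aside; eight of ten gaps stay within 0.5 kcal/mol; counted over the 272 pairs whose gap is called at M06-2X/def2-TZVP: the same order at ωB97M-V/def2-TZVP in 263, the other order in none, too close to call in 9; the count takes in this pair too. When a further pair of the class is taken up, the estimate of the gap at ωB97M-V/def2-TZVP is the gap at M06-2X/def2-TZVP, to within 0.5 kcal/mol in eight cases of ten; a single barrier is another matter: its median move, 0.6 kcal/mol, is at least twice the gap's, 0.2 kcal/mol; these numbers leave aside how near either level comes to the truth. With 0.2 kcal/mol, the move of this pair's gap lies within the allowance of 0.5 kcal/mol; the pair's order holds: the methyl member has the lower barrier at M06-2X/def2-TZVP and at ωB97M-V/def2-TZVP.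

How often such an estimate holds was counted on some computed cases of the class; for further cases it may hold less often.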